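What did the forecaster have to go on? Two drawn reactants, `C[C:5](C)=[CH2:3]` and `N#C[CH:4](N)[NH2:8]`, two drawn products, `[H]/[N:8]=[C:4](/N)C#N` and `C[CH:5](C)[CH3:3]`, and the bonds that change. What did it lack? Every length, every bond order and every energy of the calculation.

The drawings alone say this much. In the reactants H4 is bonded to C4 and H8 is bonded to N8. In the products the former H4 is bonded to C5 and the former H8 is bonded to C3. C5-H4 forms and C3-H8 forms, while H4-C4 breaks and H8-N8 breaks. C4-N8 rises to a double bond, and C5-C3 drops to a single bond. At the transition state the reacting atoms form a ring of six atoms.

How high should the barrier be? The forecaster reasoned that hydrogen transfers of this kind to an unactivated alkene are costly. It reasoned that the two amino groups would stabilise positive charge developing at C4, which should make H4 hydride-like. The forecaster judged that the proton-like H8 would go to the terminal C3, and that the tertiary C5 would then take up the hydride. The forecaster concluded that the polarities were matched overall, so its barrier should sit at the low edge of its usual range.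

How stretched should the bonds be? The forecaster expected the transfer of H4 between the two carbons to be near its middle. It thought the bond from N8 to H8 only weakly acidic, so the hydride transfer should be the more advanced of the two. From this it guessed a length for H4-C4 and a length for C3-H8. The forecaster judged the release of energy to be moderate and expected a central transition state.

Bond orders (Wiberg, IAO basis) and IAO charges are ours, at B3LYP-D3(BJ)/def2-SVP on the geometries of the RGD1 data set. The saddle point and the energies are that set's own: electronic energies at B3LYP-D3/TZVP in the gas phase, each side as the set optimised it, each molecule on its own. The set assigned the saddle point to this reaction with a trained classifier, and it reports no path followed from it at a DFT level.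

What has to be known about H4? Its distance from the carbon that gives it up. The optimised saddle point has H4-C4 measuring 1.51 Å at the transition state, and the forecast of 1.36 Å for H4-C4 was 0.15 Å too short, which counts as a hit. On the accepting side the same structure shows C5-H4 measuring 1.26 Å.

And H8? Here the question is its distance from C3, and the geometry has C3-H8 measuring 1.55 Å. On that length, the forecast of 1.50 Å for C3-H8 was 0.05 Å too short, which counts as a hit. Its bond to nitrogen appears with H8-N8 measuring 1.16 Å.

Lengths of different kinds of bond are awkward to set side by side. How far has each bond changed in bond order? For the pair around H4: H4-C4 has made 65% of its change in bond order, and C5-H4 has made 62% of its change in bond order. For the pair around H8: H8-N8 has made 33% of its change in bond order, and C3-H8 has made 32% of its change in bond order. Between the two accepting carbons, C5-H4 is further along than C3-H8 at the transition state. Between the two bonds that break, at the transition state, H4-C4 is further along than H8-N8. The two bonds that change only in order stand with a C4-N8 bond order of 1.27 at the transition state and a C5-C3 bond order of 1.28.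

Where does the saddle point stand as a whole? On average the four forming and breaking bonds stand at 48% of their change in bond order. The blind forecast that the transition state would be central holds: the saddle point is central.

Last come the energies. How do the two sides compare? The data set's energies yield a -13.9 kcal/mol reaction energy. What does the way back cost? It meets a reverse barrier of 49.0 kcal/mol above the separate products. And the forward climb? The calculation finds a barrier above the separate reactants that comes to 35.1 kcal/mol; the blind forecast of 41.0 kcal/mol for the barrier was 5.9 kcal/mol too high. A second calculation, at the more reliable ωB97M-V/def2-TZVP//B3LYP-D3(BJ)/def2-SVP and with each molecule at its lowest located minimum, gives this step a forward barrier of 43.1 kcal/mol.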